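What can the drawn structures tell us before any number comes in? The reaction as drawn is `C([N:5](Cc1ccc(c2c1nccc2)Cl)CC[C@H]1COCC1)CC[CH2:1][Br:9]>>c1cc(C[N+:5]2(CCC[CH2:1]2)CC[C@H]2COCC2)c2ncccc2c1Cl.[Br-:9]`. In the reactant, N5 carries three carbon substituents: a methylene on a chlorine-bearing quinoline ring, a two-carbon chain capped by a saturated ring holding one oxygen, and a four-carbon chain whose terminal methylene, C1, bears Br9. Besides Br9 and its neighbour in the chain, C1 carries only hydrogens. The step is a ring closure in which an amine drives out bromide from its own chain.

Two bonds are at stake: N5-C1 forms, and C1-Br9 breaks. The product holds a new five-membered ring. N5 carries a formal positive charge there, and bromide stands apart as an anion.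

What has to be known next? How long is the bond to bromine in the reactant, and how do the two changing bonds look at the saddle point? The reactant has C1-Br9 measuring 1.95 Å at the reactant end. The saddle point shows lengths of 2.06 Å for N5-C1 and 2.53 Å for C1-Br9 at the saddle. Against that stands N5-C1 measuring 1.53 Å at the product end of the path.

Distances leave a further question open: how much of each bond is present at the saddle point? Here, the Wiberg bond orders are those of GFN2-xTB. The calculation gives N5-C1 with a bond order of 0.33 at the saddle, beside C1-Br9 with a bond order of 0.53.

How high, then, is the barrier? Both geometries and energies rest on OrbMol v2 (a neural network potential). For the energies, barriers count from the minimum at the start of the path, as gas-phase electronic energy, if nothing else is said. The computed step has a barrier of 26.3 kcal/mol. The path was traced from one initial conformer.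

And how do the two sides of the step compare? Here the computation returns a reaction energy of 8.9 kcal/mol from one end of the path to the other, where the products remain together as an ion pair. The potential stands in for ωB97M-V in def2-TZVPD. The reaction energy is uphill only because nothing solvates the ions in the gas phase: in a polar solvent such a ring closure runs downhill, to the ammonium salt.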